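Let us put the step on the board: `C[N:3]=[N+:5]=[N-:2].Fc1ccccc1C[C:1]#[CH:7]>>C[n:3]1[n:5][n:2][c:1](Cc2ccccc2F)[cH:7]1`. The forecaster thought that the groups at the two ends would disturb the reacting atoms only weakly. As drawn, from left to right, this step is a 1,3-dipolar cycloaddition of an azide to an alkyne. Partner A is `C[N:3]=[N+:5]=[N-:2]`, which bears N2, N3 and N5, and partner B is `[CH:7]#[C:1]Cc1ccccc1F`, which bears C1 and C7. We read the drawing slowly. A methyl group stands on N3, C7 carries a hydrogen, and C1 carries a methylene group that leads to a benzene ring with fluorine on it. The new bonds drawn are N3-C7 and N2-C1. The product as drawn holds a five-membered ring with three nitrogens side by side.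

The forecaster reasoned that the methyl group should offer little obstruction. It reasoned that the methylene group should insulate the alkyne from the fluorine, so the frontier orbitals of partner B should hardly change. The barrier should then be set mostly by the distortion needed to bend both linear partners toward the ring geometry. The forecaster inferred a figure for the barrier from that distortion. The two forming bonds should be similar in length without being identical. The forecaster reasoned that C7 would be easier to approach and would carry the larger coefficient in the frontier orbital of the alkyne. It expected N3-C7 to be somewhat shorter for that reason, while the alkyl group on C1 should retard the approach of N2. The forecaster pictured long forming bonds on partners that would already be bent, and it concluded that the transition state would be central.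

We write those expectations down and turn to the calculation. Here the level is ωB97M-V/def2-TZVP//B3LYP-D3(BJ)/def2-SVP in the gas phase, energies are told in electronic energy and a barrier is measured from the complex of the two partners, save where something else is named. We begin with the frontier orbitals of the two partners. The gap from the HOMO of partner A to the LUMO of partner B at B3LYP-D3(BJ)/def2-SVP, 6.5 eV, is larger than the gap from the HOMO of partner B to the LUMO of partner A at B3LYP-D3(BJ)/def2-SVP, 6.0 eV. The whole step carries a -72.5 kcal/mol reaction energy at ωB97M-V/def2-TZVP//B3LYP-D3(BJ)/def2-SVP in the gas phase, in electronic energy, between the minima at the two ends of the path. For the climb itself, the calculation gives a barrier of 23.3 kcal/mol at ωB97M-V/def2-TZVP//B3LYP-D3(BJ)/def2-SVP in the gas phase, in electronic energy, above the complex of the two partners. The blind forecast of 21.0 kcal/mol for the barrier in electronic energy above the complex of the two partners at ωB97M-V/def2-TZVP//B3LYP-D3(BJ)/def2-SVP in the gas phase turned out 2.3 kcal/mol too low.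

We move to the saddle point and its geometry. The optimised structure has N3-C7 at 2.17 Å at the transition state. The forecast of 2.15 Å for N3-C7 turned out 0.02 Å too short, which counts as a hit. Turning to the second new bond, we read N2-C1 at 2.20 Å. The forecast of 2.25 Å for N2-C1 turned out 0.05 Å too long, which counts as a hit. For comparison, the computed product has N3-C7 at 1.36 Å at the product end of the path and N2-C1 at 1.37 Å.

Now we ask how far the bonding has come. Charges are IAO charges and bond orders are Wiberg bond orders in the IAO basis, at B3LYP-D3(BJ)/def2-SVP. The saddle point carries an N3-C7 bond order of 0.29 at the transition state and an N2-C1 bond order of 0.29. The bonds already present in the partners stand with an N5-N2 bond order of 2.12 and a C7-C1 bond order of 2.54. The path runs in one stage, and along the path N3-C7 and N2-C1 change together. Bond by bond, N3-C7 has made 23% of its change in bond order at the transition state, and N2-C1 has made 21% of its change in bond order. The two forming bonds have made 22% of their change in bond order on average. The blind forecast that the transition state would be central does not hold: this is an early transition state.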